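Let us put the ring on the board and read it slowly: `O=[S@@:8]1[CH2:9][C:4](C(F)F)=[CH:7][CH2:1][O:2]1`. Six atoms make up the ring: S8, C9, C4, C7, C1 and O2. S8 carries an exocyclic oxygen by a double bond, and it is also bonded to the methylene carbon C9 and to the ring oxygen O2. C9 is joined to C4, the ring carbon that carries the difluoromethyl group, and C4 is doubly bonded to C7. C7 is joined to the methylene carbon C1, and C1 is bonded to O2. We note where the substituent stands: on the atom next to C9, with C9 itself attached to sulfur. The other methylene carbon, C1, carries only hydrogens and is attached to the ring oxygen.

Now the change itself, as drawn: `O=[S@@:8]1[CH2:9][C:4](C(F)F)=[CH:7][CH2:1][O:2]1>>O=[S:8]=[O:2].FC(F)[C:4](=[CH2:9])[CH:7]=[CH2:1]`. Two bonds break, C9-S8 and C1-O2, and the ring comes apart into `O=[S:8]=[O:2]` and `[CH2:1]=[CH:7][C:4](=[CH2:9])C(F)F`. The drawing also tells us what happens to the bonds that stay. C9-C4 rises to a double bond, C7-C1 rises to a double bond and O2-S8 rises to a double bond, while C4-C7 drops to a single bond.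

Here is the fork. Two paths leave this ring, and they break the same two bonds. The labelled reaction is one and the same for both. The names exo and endo tell them apart, and in each the reacting atoms form a ring of six atoms at the transition state.

What would one expect from the structures alone? The forecaster pictured the endo path with the exocyclic oxygen over the forming diene. The forecaster reasoned that the polarised sulfur-oxygen bond would allow a favourable contact between the oxygen lone pairs and the pi system. It reasoned that the sulfur lone pair would profit less from the same geometry. The forecaster expected that the difluoromethyl group on C4 would withdraw electron density from the diene and weaken that contact. It judged that this group would stay clear of the exocyclic oxygen in either orientation. The forecaster expected that the endo path would have the lower barrier, and that the electron-poor diene would reduce the gap.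

What follows is electronic energy at ωB97M-V/def2-TZVP on geometries from B3LYP-D3(BJ)/def2-SVP in the gas phase wherever nothing else is named, with each barrier counted from the reactant at its lowest located minimum. On the two barriers, the blind forecast that the endo path would have the lower barrier holds: the barrier in electronic energy above the reactant at its lowest located minimum at ωB97M-V/def2-TZVP//B3LYP-D3(BJ)/def2-SVP in the gas phase on the endo path, 26.2 kcal/mol, is lower than that on the exo path, 29.6 kcal/mol. The blind forecast of 1.5 kcal/mol for the gap by which the endo path would lie below the other, both barriers taken in electronic energy above the reactant at its lowest located minimum at ωB97M-V/def2-TZVP//B3LYP-D3(BJ)/def2-SVP in the gas phase, came out 1.9 kcal/mol too small, which counts as a hit.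

The endo path is favoured over the exo path, of the paths computed. In the calculation, the barrier in electronic energy above the reactant at its lowest located minimum at ωB97M-V/def2-TZVP//B3LYP-D3(BJ)/def2-SVP in the gas phase of the endo path lies 3.4 kcal/mol below that of the exo path. There is a second pair of barriers to set beside these: the barrier in electronic energy above the reactant at its lowest located minimum at B3LYP-D3(BJ)/def2-SVP in the gas phase on the exo path, 24.3 kcal/mol, is higher than that on the endo path, 21.4 kcal/mol. Both paths end at the same two molecules. For that end of the road, the reaction energy in electronic energy between the separate, relaxed molecules of the two sides at ωB97M-V/def2-TZVP//B3LYP-D3(BJ)/def2-SVP in the gas phase on the exo path, 11.4 kcal/mol, and that on the endo path, 11.4 kcal/mol, are about the same.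

How long are C9-S8 and C1-O2 at the saddle point of each path? The optimised structures have 2.34 Å for C9-S8 and 1.97 Å for C1-O2 at the exo transition state, and 2.26 Å for C9-S8 and 1.99 Å for C1-O2 at the endo transition state. The bond orders are of Wiberg's kind, in the IAO basis, at B3LYP-D3(BJ)/def2-SVP. The transition state is central in both paths. The two paths are about the same in the C1-O2 distance, the share of its change in bond order that C9-S8 has made and the share of its change in bond order that C1-O2 has made, all at the transition state. Back to the carbon-sulfur bond: C9-S8 at the endo transition state, 2.26 Å, is shorter than that bond at the exo transition state, 2.34 Å.

Does the C9-S8 distance at the transition state go along with the barrier here?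

In this pair the lower barrier in electronic energy above the reactant at its lowest located minimum at ωB97M-V/def2-TZVP//B3LYP-D3(BJ)/def2-SVP in the gas phase goes with the shorter C9-S8 distance at the transition state.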